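Notes for later, reading the drawing before anything else. In the ylide `C/[N+:4]([CH2-:2])=[CH:1]\[C:5](C)=O`, N4 sits in the middle with a methyl group and the formal positive charge. On one side of it stands C2, a methylene end with the formal negative charge. On the other side stands C1, double-bonded to N4, with one hydrogen and the acetyl group, whose carbonyl carbon is C5. The partner `CC[C:9]#[C:3]C` is an internal alkyne: C3 carries a methyl group, C9 an ethyl group, and neither carbon has a hydrogen. So the acetyl group sits right on a reacting carbon, and both alkyne carbons carry an alkyl group.

The whole step as drawn: `C/[N+:4]([CH2-:2])=[CH:1]\[C:5](C)=O.CC[C:9]#[C:3]C>>CC[C:9]1=[C:3](C)[C@@H:1]([C:5](C)=O)[N:4](C)[CH2:2]1`. As drawn, from left to right, this step is a 1,3-dipolar cycloaddition of an azomethine ylide to an alkyne. Two bonds form, C1-C3 and C2-C9, which pairs the acetyl-bearing carbon with the methyl-bearing alkyne carbon and the methylene end with the ethyl-bearing one. C3-C9 is drawn triple on the left and double on the right, and C1-N4 double on the left and single on the right. The product `CC[C:9]1=[C:3](C)[C@@H:1]([C:5](C)=O)[N:4](C)[CH2:2]1` has a five-membered ring. N4 sits in that ring between C1 and C2, C1 is a stereocentre with its hydrogen and its acetyl group, and C2 is now a ring methylene.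

Open from here: where the transition state lies, and how high it stands.

Conventions for what comes: energies are given in electronic energy at B3LYP-D3(BJ)/def2-SVP in the gas phase and a barrier is counted from the complex of the two partners, unless something else is named. Likewise, by bond order is meant the Wiberg bond order in the IAO basis, by charge the IAO charge.

The atoms to look at are C1 and C3, and C2 and C9. 4% into the stretch of the path in which the bonds change, the electronic energy at B3LYP-D3(BJ)/def2-SVP in the gas phase stands at 6.9 kcal/mol above the complex of the two partners; C1-C3 is 2.84 Å long (bond order 0.05), C2-C9 is 2.68 Å long (0.07).

Where does the transition state lie? The transition state lies at 34% of the stretch of the path in which the bonds change. How high does it stand? The calculation has a barrier that comes to 11.4 kcal/mol in electronic energy above the complex of the two partners at B3LYP-D3(BJ)/def2-SVP in the gas phase. Right beside it stands a barrier that comes to 12.9 kcal/mol in electronic energy above the complex of the two partners at ωB97M-V/def2-TZVP//B3LYP-D3(BJ)/def2-SVP in the gas phase. In this transition state the acetyl carbonyl group is s-cis to the reacting C1-N4 double bond. How far have the bond changes come there? Judged by how far the bond changes have come at the transition state, 25% on average (under 40% early, over 60% late), the transition state is early; the per cent of the stretch says where it lies on the way, which is another measure. The path runs in one stage.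

Back to the same four atoms, C1, C3, C2 and C9. 98% into the stretch of the path in which the bonds change, the electronic energy at B3LYP-D3(BJ)/def2-SVP in the gas phase stands at 35.2 kcal/mol below the complex of the two partners; C1-C3 is 1.69 Å long (bond order 0.89), C2-C9 is 1.55 Å long (0.97).

At 98% of that stretch the path is not yet at its end: the energy there lies 16.4 kcal/mol above the minimum at the product end of the path. For the step as a whole the calculation gives a -51.6 kcal/mol reaction energy in electronic energy between the minima at the two ends of the path at B3LYP-D3(BJ)/def2-SVP in the gas phase.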